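The question is how high the barrier of the step `C[N:8]=[N+:1]=[N-:3].C[C:6](C)=[CH:5]C1OCCO1>>C[N:8]1[N:1]=[N:3][C@H:5](C2OCCO2)[C:6]1(C)C` lies, how long its two forming bonds are at the transition state, and where on the path that point stands.

The forecaster could see the structures, the bonds that change, the level and the medium, and it could see no number of the calculation. The step drawn here, read from left to right, is a 1,3-dipolar cycloaddition of an azide to an alkene. Partner A is `C[N:8]=[N+:1]=[N-:3]`, which bears N1, N3 and N8, and partner B is `C[C:6](C)=[CH:5]C1OCCO1`, which bears C5 and C6. Partner A carries a methyl group on N8, N3 is its terminal nitrogen, and N1 stands between them. In partner B, C6 bears two methyl groups, and C5 bears a hydrogen and a five-membered ring of two oxygen atoms and three carbon atoms. Two bonds form, N8-C6 and N3-C5. The ring that closes holds five atoms: N8, N1, N3, C5 and C6. C6-C5 drops to a single bond, and N8-N1 drops to a single bond. N1-N3 is drawn double on both sides.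

The forecaster reasoned that both new bonds form in a single step with no intermediate, so the transition state should sit midway along the path and be central. The forecaster argued that neither group on the double bond is a strong electron acceptor, and it reasoned that this coupling should have no push-pull activation. The forecaster thought that placing N8 on the fully substituted C6 should add to the barrier, and that the acetal group on C5 should add to it further. The forecaster expected a barrier in electronic energy somewhat above that of a simple case. The forecaster reasoned that the two methyl groups let C6 carry positive character and make it the more hindered site, so the bond to it should be the longer of the two. It mistook N3 for the more nucleophilic end, which in an azide is the substituted nitrogen, here N8, and so reasoned that N3 should approach the less hindered C5 more closely.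

The computed answer follows, item by item. Unless something else is named, an energy here is an electronic energy at ωB97M-V/def2-TZVP on geometries from B3LYP-D3(BJ)/def2-SVP in the gas phase and a barrier is counted from the separated molecules. The path has a single stage. For the whole step the calculation gives a -34.4 kcal/mol reaction energy at ωB97M-V/def2-TZVP//B3LYP-D3(BJ)/def2-SVP in the gas phase, in electronic energy, between the separate, relaxed molecules of the two sides. For the climb, keeping the structures of the saddle point and of the minima on both sides as B3LYP-D3(BJ)/def2-SVP gave them, the barrier in electronic energy above the separated molecules in the gas phase is 11.9 kcal/mol at B3LYP-D3(BJ)/def2-SVP, 16.6 kcal/mol at PBE0-D3(BJ)/def2-TZVP, 17.8 kcal/mol at ωB97X-D/6-311+G(d,p), 16.2 kcal/mol at ωB97X-D/def2-SVP and 18.1 kcal/mol at ωB97M-V/def2-TZVP. The blind forecast of 24.0 kcal/mol for the barrier in electronic energy above the separated molecules at ωB97M-V/def2-TZVP//B3LYP-D3(BJ)/def2-SVP in the gas phase came out 5.9 kcal/mol too high.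

Next come the two partners at the saddle point. The electronic distortion energy of partner B at B3LYP-D3(BJ)/def2-SVP in the gas phase, 8.5 kcal/mol, is smaller than that of partner A, 20.5 kcal/mol. The contact of the two comes out as an electronic interaction energy of -17.2 kcal/mol between the two distorted partners at the transition state at B3LYP-D3(BJ)/def2-SVP in the gas phase. Among the frontier orbitals of the separate molecules stand the HOMO of partner A at -7.0 eV at B3LYP-D3(BJ)/def2-SVP and the LUMO of partner A at -0.8 eV at B3LYP-D3(BJ)/def2-SVP. Partner B brings the HOMO of partner B at -6.7 eV at B3LYP-D3(BJ)/def2-SVP and the LUMO of partner B at 0.1 eV at B3LYP-D3(BJ)/def2-SVP. Of the two pairings, the gap from the HOMO of partner B to the LUMO of partner A at B3LYP-D3(BJ)/def2-SVP, 6.0 eV, is smaller than the gap from the HOMO of partner A to the LUMO of partner B at B3LYP-D3(BJ)/def2-SVP, 7.1 eV.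

The next question is the geometry of the forming bonds. The optimised structure has an N8-C6 distance of 2.19 Å at the transition state. The forecast of 2.35 Å for N8-C6 came out 0.16 Å too long. The other forming bond has an N3-C5 distance of 2.16 Å. The forecast of 2.15 Å for N3-C5 came out 0.01 Å too short, which counts as a hit. The finished ring carries an N8-C6 distance of 1.48 Å at the product end of the path and an N3-C5 distance of 1.48 Å.

The last item is the place of the saddle point on the path. By bond order is meant the Wiberg bond order in the IAO basis, by charge the IAO charge, at B3LYP-D3(BJ)/def2-SVP. The forming pair shows N8-C6 with a bond order of 0.30 at the transition state and N3-C5 with a bond order of 0.34. In the bonds of the two starting molecules the calculation finds N8-N1 with a bond order of 1.43, C6-C5 with a bond order of 1.49 and N1-N3 with a bond order of 2.09. N8-C6 has made 31% of its change in bond order, and N3-C5 has made 35% of its change in bond order. On average the two forming bonds stand at 33% of their change in bond order. The blind forecast that the transition state would be central does not hold: this is an early transition state.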